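Start with the groups. In `C/[N:8]=[N+:5](\C)[N-:4]C` the chain runs N8, N5, N4, and each of the three nitrogens carries a methyl group. N8 is joined to N5 by a double bond, N5 bears the formal plus charge, and N4 bears the formal minus charge and is joined to N5 by a single bond. In `CC(=O)[C:2]#[CH:1]` C2 carries the acetyl group, so the carbonyl carbon stands right next to the alkyne, and C1 is the terminal carbon with the one hydrogen. The two ends of the alkyne differ, but the two ends of the nitrogen chain are equivalent by resonance, so both ways of joining them give the same product. The product as drawn is `CC(=O)[C:2]1=[CH:1][N:8](C)[N:5](C)[N:4]1C`.

Which way round is it drawn? Read the labels: N8-C1 forms at the end with the hydrogen, and N4-C2 forms at the end with the acetyl group. Both new bonds belong to the same step, and at the saddle point the reacting atoms form a ring of five atoms. The drawn product holds a five-membered ring, running C1, C2, N4, N5, N8 and back to C1, with a methyl group on every ring nitrogen. Now do the bookkeeping atom by atom. N8, N4, C1 and C2 each pick up one new neighbour. N5 picks up none: it keeps its methyl group and its two nitrogen neighbours, and it stands in the ring between N8 and N4. No atom of the drawn product bears a formal charge. The acetyl group stays outside the ring on C2, with its carbon-oxygen bond drawn double on both sides, and C1 keeps its hydrogen. The methyl groups stay on their nitrogens as well.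

Each number in a solvent rests on single points at the gas-phase geometries, in electronic energy at B3LYP-D3(BJ)/def2-SVP, and is set against the gas phase; the barrier is counted from the complex of the two partners; up to 0.5 kcal/mol counts as about the same. For the saddle point joining these two partners, the calculation finds a barrier of 11.5 kcal/mol in the gas phase. In acetonitrile the conductor-like model lowers the barrier by 1.1 kcal/mol and SMD lowers it by 1.2 kcal/mol. In toluene the conductor-like model lowers the barrier by 0.5 kcal/mol and SMD lowers it by 0.9 kcal/mol: the first counts as about the same as in the gas phase. Acetonitrile leaves the barrier 0.6 kcal/mol below where toluene leaves it, both in the conductor-like model. Charges are IAO charges. The labelled atoms are the chain nitrogens N8, N5 and N4 and the alkyne carbons C1 and C2; at them N8-C1 and N4-C2 form, N8-N5 drops to a single bond, and C1-C2 goes from a triple to a double bond as drawn. The labelled atoms bear 0.21 e less charge, whatever its sign, at the transition state than at the reactant end of the path. In every 100 steps computed alike whose labelled atoms bear over 0.10 e less charge, signs aside, at the transition state, acetonitrile in the conductor-like model lowers the barrier in 31, raises it in 31 and leaves it about the same in 38: this step belongs to the 31 with the lower barrier; in SMD acetonitrile lowers this step's barrier.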